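`C[C:7]1=[CH:5][CH:10]=[C:4](c2c(F)c(F)c(F)c(F)c2F)[CH2:9][S:3](=O)(=O)[CH2:8]1`

Bonds to break: C9-S3 and C8-S3, in `C[C:7]1=[CH:5][CH:10]=[C:4](c2c(F)c(F)c(F)c(F)c2F)[CH2:9][S:3](=O)(=O)[CH2:8]1>>C[C:7](/[CH:5]=[CH:10]\[C:4](c1c(F)c(F)c(F)c(F)c1F)=[CH2:9])=[CH2:8].O=[S:3]=O`. As drawn, from left to right, this step is a cheletropic loss of sulfur dioxide from a 2,7-dihydrothiepine 1,1-dioxide to a hexa-1,3,5-triene whose middle double bond is cis along the chain.

The reactant is a seven-membered ring of six carbons and one sulfur, running S3, C8, C7, C5, C10, C4, C9 and back to S3. S3 is a sulfone sulfur: it bears two doubly bonded oxygens, and its two carbon partners are the methylene carbons C8 and C9. C7 carries a methyl group, C4 carries a pentafluorophenyl group, and C5 and C10 carry one hydrogen each. With the two bonds to carbon gone, S3 and its two oxygens stand alone as sulfur dioxide. C5-C7 drops to a single bond, and C4-C10 drops to a single bond; these are the two double bonds of the ring. C10-C5, the single bond between them, rises to a double bond, the cis one in the middle of the chain. C9-C4 rises to a double bond, and C7-C8 rises to a double bond; these two stand at the ends of the chain. The triene holds all six ring carbons in one open chain, with C8 and C9 as its methylene termini.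

All barriers rest on electronic energies from B3LYP-D3(BJ)/def2-SVP; a barrier is counted from the reactant at its lowest located minimum; nothing was optimised in a solvent model: the gas-phase geometries are kept, and the energy in such a model is computed on them as they are. The barrier of this step is 21.9 kcal/mol in the gas phase, 22.1 kcal/mol in a conductor-like polarizable continuum model of toluene, and the shift is +0.2 kcal/mol. Taking the 137 counted steps of the class together, the median shift of the barrier is +0.6 kcal/mol; eight of ten lie between +0.1 kcal/mol and +0.8 kcal/mol; this step is one of the counted; it lies within that span. If a further step of this class is in question, the class's rule gives that step's barrier in the conductor-like model of toluene as the one in the gas phase plus 0.6 kcal/mol, the margin being 0.5 kcal/mol, the span's greatest distance from the median; what the margin covers is the shift's spread among the counted steps, not a model's error; at 0.5 kcal/mol the margin is over half of the median's 0.6 kcal/mol: the rule says which way the barrier shifts rather than how far. On the present step 21.9 kcal/mol plus 0.6 kcal/mol comes out at 22.5 kcal/mol, and the calculation in the conductor-like model of toluene has 22.1 kcal/mol; the gap, 0.4 kcal/mol, lies inside the margin; with nothing added the gap would be 0.2 kcal/mol: on this step the rule does worse than leaving the barrier as it is. With the geometries unchanged, a better level, ωB97M-V/def2-TZVP, gives this step a gas-phase barrier of 38.3 kcal/mol.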